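Read the drawing first. The reaction, shown for the ethyl member, is `C=C/[CH:7]=[N+:9](/C)[CH2-:5].CC[C:1]#[C:2]C>>C=C[C@H:7]1[N:9](C)[CH2:5][C:2](C)=[C:1]1CC`. The azomethine ylide `C=C/[CH:7]=[N+:9](\[CH2-:5])C` has a vinyl group on C7, a bare methylene end at C5 and a methyl group on N9. The alkyne partner has a methyl group on C2 in both members. The group on C1 is what changes: ethyl in `C[C:2]#[C:1]CC`, trifluoromethyl in `C[C:2]#[C:1]C(F)(F)F`. C7-C1 forms and C5-C2 forms, and a ring of five atoms closes through N9. The changed group stands directly on an atom that takes a new bond.

The forecaster reasoned that the ylide would push electrons into the empty orbital of the alkyne. With two alkyl groups on the alkyne, the ethyl member should pair two electron-rich partners and should have a comparatively high barrier. A trifluoromethyl group on C1 would be expected to lower that empty orbital and to polarize it toward C2. The forecaster thought that this polarization would suit the ylide's own, with its largest coefficient at C5. The forecaster concluded that the trifluoromethyl member would have the lower barrier and guessed the size of the gap.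

The setting, unless another is named: electronic energy, ωB97M-V/def2-TZVP//B3LYP-D3(BJ)/def2-SVP, the gas phase, with a barrier measured from the separated molecules. The blind forecast that the trifluoromethyl member would have the lower barrier holds: the barrier in electronic energy above the separated molecules at ωB97M-V/def2-TZVP//B3LYP-D3(BJ)/def2-SVP in the gas phase for the trifluoromethyl member, -1.5 kcal/mol, is lower than that for the ethyl member, 3.8 kcal/mol. On the size of the gap, the blind forecast of 4.0 kcal/mol for the gap by which the trifluoromethyl member would lie below the other, both barriers taken in electronic energy above the separated molecules at ωB97M-V/def2-TZVP//B3LYP-D3(BJ)/def2-SVP in the gas phase, came out 1.3 kcal/mol too small, which counts as a hit. Read across the pair, the barrier in electronic energy above the separated molecules at ωB97M-V/def2-TZVP//B3LYP-D3(BJ)/def2-SVP in the gas phase of the ethyl member lies 5.3 kcal/mol above that of the trifluoromethyl member. In the calculation, the barrier in electronic energy above the separated molecules at B3LYP-D3(BJ)/def2-SVP in the gas phase for the trifluoromethyl member, -4.1 kcal/mol, is lower than that for the ethyl member, 1.3 kcal/mol.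

Now to the transition states, each with a ring of five reacting atoms. By bond order is meant the Wiberg bond order in the IAO basis, by charge the IAO charge, at B3LYP-D3(BJ)/def2-SVP. The transition state is early in both members. The bond to ask about at the changed carbon is C7-C1. The two members are about the same in the C7-C1 distance and the charge on C7, all at the transition state. The other new bond is C5-C2, at the methyl-bearing end of the alkyne, and C5-C2 at the transition state of the ethyl member, 2.31 Å, is shorter than that bond at the transition state of the trifluoromethyl member, 2.45 Å. Taking each member alone, C7-C1 at the transition state of the trifluoromethyl member, 2.60 Å, is longer than C5-C2, 2.45 Å, and C7-C1 at the transition state of the ethyl member, 2.60 Å, is longer than C5-C2, 2.31 Å.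

The product side comes next: the ethyl member ends as `C=C[C@@H]1C(CC)=C(C)CN1C` and the trifluoromethyl member as `C=C[C@@H]1C(C(F)(F)F)=C(C)CN1C`. The reaction energy in electronic energy between the separate, relaxed molecules of the two sides at ωB97M-V/def2-TZVP//B3LYP-D3(BJ)/def2-SVP in the gas phase for the ethyl member, -80.7 kcal/mol, is higher than that for the trifluoromethyl member, -86.1 kcal/mol.

Back at the transition states, the charges on the atoms of the new bonds are the remaining contrast. The carbon that bears the changed group is C1, and the charge on C1 at the transition state of the trifluoromethyl member, -0.18 e, is more negative than that at the transition state of the ethyl member, -0.09 e. At the methylene end, the charge on C5 at the transition state of the ethyl member, -0.27 e, is more positive than that at the transition state of the trifluoromethyl member, -0.30 e. That leaves C2, the alkyne carbon with the methyl group: the charge on C2 at the transition state of the ethyl member, -0.09 e, is more negative than that at the transition state of the trifluoromethyl member, 0.00 e. Does the charge on C2 go along with the barrier in this pair?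

In this pair the lower barrier in electronic energy above the separated molecules at ωB97M-V/def2-TZVP//B3LYP-D3(BJ)/def2-SVP in the gas phase goes with the less negative charge on C2 at the transition state.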